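Start with what sits on the reacting atoms in `C=C[C:6]#[N+:8][O-:1].C[C:5](C)=[N:7]CC#N>>C=C[C:6]1=[N:8][O:1][C:5](C)(C)[N:7]1CC#N`. The step drawn here, read from left to right, is a 1,3-dipolar cycloaddition of a nitrile oxide to an imine. The nitrile oxide is `C=C[C:6]#[N+:8][O-:1]`. Its carbon, C6, carries a vinyl group, the one substituent in this molecule. C6 is triple-bonded to N8, which bears a formal plus charge, and N8 is singly bonded to O1, which bears a formal minus charge. The three atoms C6, N8 and O1 make an open chain, with C6 and O1 as its two ends. The imine is `C[C:5](C)=[N:7]CC#N`, a neutral molecule. Its carbon, C5, carries two methyl groups and no hydrogen. Its nitrogen, N7, carries a cyanomethyl group: a methylene carbon stands on N7, and the cyano group stands on that methylene carbon, so the cyano group is not attached to N7 itself. Neither reactant contains a ring.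

Two bonds form, one at each end of the chain. C6-N7 forms, joining the carbon of the nitrile oxide to the nitrogen of the imine. O1-C5 forms, joining the oxygen to the carbon that bears the two methyl groups. In the same step, C6-N8 drops to a double bond and N7-C5 drops to a single bond. N8-O1 is drawn as a single bond on both sides of the arrow. The vinyl, methyl and cyanomethyl groups have no bond on the list of changes.

What is new in `C=C[C:6]1=[N:8][O:1][C:5](C)(C)[N:7]1CC#N` is a five-membered ring of C6, N8, O1, C5 and N7, drawn with no formal charges. C5 now bears O1 and N7 beside its two methyl groups, and N7 bears three carbons: C5, C6 and the methylene carbon.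

B3LYP-D3(BJ)/def2-SVP for energies, geometries and harmonic frequencies alike, ideal gases at 298.15 K and 1 atm each; in this class two molecules meet at the saddle point, and barriers count from the separated molecules. A Gibbs free energy of activation adds to the electronic barrier the changes in zero-point energy, thermal enthalpy and, times minus the temperature, entropy. In electronic energy 4.2 kcal/mol, in free energy 18.6 kcal/mol: this reaction's correction comes to +14.4 kcal/mol. Two molecules become one unit at the saddle point, so free motion turns into vibration: the entropy term alone comes to +14.0 kcal/mol. 57 reactions counted for the class: a median correction of +13.4 kcal/mol, four in five between +11.7 kcal/mol and +14.5 kcal/mol; here it lies inside that range. Adding 13.4 kcal/mol to the electronic barrier of each of these reactions gave the one in free energy to within 1.7 kcal/mol in at least four cases in five: the margin to keep. Here: 4.2 kcal/mol plus 13.4 kcal/mol makes 17.6 kcal/mol, against 18.6 kcal/mol computed: 1.0 kcal/mol apart, inside the margin.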